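In `C1CC1[C:2]([CH:10]=[C:3]=[O:6])=[O:4].C[C:9](C(F)(F)F)=[O:8]>>C[C@:9]1(C(F)(F)F)[O:4][C:2](C2CC2)=[CH:10][C:3](=[O:6])[O:8]1` you have two bonds to make, O4-C9 and C3-O8, and no pair of atoms to part. As drawn, from left to right, this step is a [4+2] cycloaddition of an alpha-oxoketene with a carbonyl compound to a 1,3-dioxin-4-one.

What are you starting from? On the left stands the alpha-oxoketene. A cyclopropyl ring sits on C2, and C2 carries a double bond to O4. C2 is joined to C10, a carbon with one hydrogen, and C10 is the carbon end of the ketene unit, with C3 in the middle and O6 at the far end. Its partner is a ketone. The carbonyl carbon C9 has a double bond to O8 and bears a methyl group and a trifluoromethyl group.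

What do you have on the right? One molecule, with a ring of six atoms. Walk round it from C9: O4, C2, C10, C3, O8, and back to C9.

Where does each oxygen end up? O4 of the oxoketene is the atom that bonds to C9, and O8 of the ketone is the atom that bonds to C3. Now compare the double bonds on the two sides. C9-O8 drops to a single bond. O4-C2 drops to a single bond. C10-C3 drops to a single bond as well. C2-C10 rises to a double bond.

What do the reacting atoms carry in the product? C9 has four different neighbours, namely methyl, trifluoromethyl, O4 and O8, and the drawing gives it a defined configuration. C3 is the carbonyl carbon of a cyclic ester, with O6 outside the ring.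

The two levels differ in how the energy is computed, not in the structures: the geometries are those of B3LYP-D3(BJ)/def2-SVP; each reaction energy is taken between the separate, relaxed molecules of the two sides; the comparison is of electronic energies in the gas phase. At B3LYP/def2-SVP this step's reaction energy is -25.7 kcal/mol; at B3LYP-D3(BJ)/def2-SVP it is -32.8 kcal/mol: the reaction energy shifts by -7.1 kcal/mol. Within the class, over 473 counted steps, the median shift is -6.1 kcal/mol and eight of ten fall between -7.6 kcal/mol and -4.3 kcal/mol; this step, one of those counted, lies inside that span. Given a further step of the class, its reaction energy at B3LYP/def2-SVP less 6.1 kcal/mol stands for the one at B3LYP-D3(BJ)/def2-SVP, give or take 1.8 kcal/mol (how far that span reaches from its median); that margin is on the change of level alone. This step by the rule: -25.7 kcal/mol less 6.1 kcal/mol comes to -31.8 kcal/mol; the value computed at B3LYP-D3(BJ)/def2-SVP is -32.8 kcal/mol, 1.0 kcal/mol away, inside the margin.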